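What could the forecaster see, and what not? It saw the open-chain reactant `CC(C)(C)OC(=O)[C:7](/[CH:6]=[CH:8]\[CH:2]=[CH2:9])=[O:1]` and the ring product `CC(C)(C)OC(=O)[C:7]1=[CH:6][CH:8]=[CH:2][CH2:9][O:1]1`, the bonds that change, and the method. It saw no energy, no length and no bond order.

The drawn structures already say a good deal. A chain runs from O1 through C7, C6, C8 and C2 to the methylene end C9. The bond C9-O1 forms, and a six-membered ring closes. C2-C8 rises to a double bond, and so does C6-C7. C9-C2 drops to a single bond, as do C8-C6 and C7-O1. One bond forms and none breaks. The tert-butyl ester group stands on C7.

How high should the climb be? The forecaster reasoned that the lowest reactant minimum would be an extended chain, so that part of the barrier would be the cost of folding it until the two ends meet. It expected the unsubstituted methylene end to be open to the approach of the oxygen. It also expected a six-electron ring closure of this kind to ask for a moderate climb. As to the product, the forecaster thought that it should lie slightly below the reactant or level with it. From that balance it expected a transition state midway along the path, with the new carbon-oxygen bond still long and the double bonds only partly shifted.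

Now the calculation, one question at a time. What has to be fixed before any energy can be quoted? The convention: barriers are counted from the reactant at its lowest located minimum; unless something else is named they are given in electronic energy, in the gas phase, at ωB97M-V/def2-TZVP//B3LYP-D3(BJ)/def2-SVP. With that settled, the ring closure has a barrier of 20.8 kcal/mol in electronic energy above the reactant at its lowest located minimum at ωB97M-V/def2-TZVP//B3LYP-D3(BJ)/def2-SVP in the gas phase. On the height of the climb, the blind forecast of 22.0 kcal/mol for the barrier in electronic energy above the reactant at its lowest located minimum at ωB97M-V/def2-TZVP//B3LYP-D3(BJ)/def2-SVP in the gas phase came out 1.2 kcal/mol too high, which counts as a hit. What lies on the other side of it? The optimised structures yield a reaction energy in electronic energy between the separate, relaxed molecules of the two sides at ωB97M-V/def2-TZVP//B3LYP-D3(BJ)/def2-SVP in the gas phase that comes to -5.1 kcal/mol.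

How close have the two ends come at the saddle point? The optimised geometry has C9-O1 measuring 1.99 Å at the transition state, to be set beside C9-O1 measuring 1.43 Å at the product end of the path. The blind forecast of 2.05 Å for C9-O1 at the transition state came out 0.06 Å too long, which counts as a hit.

A distance alone does not say how much bond there is, and a bond order needs a definition: the charges are IAO charges and the bond orders are of Wiberg's kind, in the IAO basis, at B3LYP-D3(BJ)/def2-SVP. By that definition the saddle point shows C9-O1 with a bond order of 0.38 at the transition state, and C9-O1 has made 37% of its change in bond order. What of the chain between the two ends? Along it the calculation finds C9-C2 with a bond order of 1.43, C2-C8 with a bond order of 1.42 and C8-C6 with a bond order of 1.41. Toward the oxygen end come C6-C7 with a bond order of 1.29 and C7-O1 with a bond order of 1.52. Is there any halt on the way? The path has a single stage. Concerning where on the path the saddle point lies, the blind forecast that the transition state would be central does not hold: this is an early transition state.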